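`C(Oc1c(O[C@H]2[C@H](O)[C@@H](O)[C@H](O)[C@@H](COC(C3CC[C@@H](C(O)(C)C)CC=3)=O)O2)c(O)cc(C(O)=O)[c:5]1)[CH:4]=[CH2:3]`

How high is the climb that joins C5 to C4? Read the step as drawn: `C(Oc1c(O[C@H]2[C@H](O)[C@@H](O)[C@H](O)[C@@H](COC(C3CC[C@@H](C(O)(C)C)CC=3)=O)O2)c(O)cc(C(O)=O)[c:5]1)[CH:4]=[CH2:3]>>O[C@H]1[C@H](O)[C@@H](O)[C@H](Oc2c(cc([c:5]3[C@@H:4]([CH2:3])COc23)C(=O)O)O)O[C@@H]1COC(=O)C1=CC[C@H](C(O)(C)C)CC1`. The step is an attack of an aryl radical on an allyl group that makes a five-membered ring.

Take the left side. What do you find around the reacting atoms? C5 is the ring carbon with no hydrogen, and it carries the unpaired electron. One of its ring neighbours bears the carboxylic acid group, the other the allyl ether oxygen. Beyond that oxygen stands a methylene group, then C4 and C3, joined by the double bond. The ring carbon next to the one with the allyl ether oxygen bears the oxygen of the sugar, and the sugar carries the ester.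

Now the right side. Which bonds change? C4-C5 forms. C3-C4 falls to a single bond, and C3 is a methylene end bearing the unpaired electron. The drawn structures show no bond that breaks.

Two questions arise. How far apart are C4 and C5 in the transition state? And how much has the double bond between C3 and C4 stretched there? Begin with the double bond: the computation yields C3-C4 at 1.32 Å in the path's first minimum. Next come C4-C5 at 2.34 Å at the transition state and C3-C4 at 1.34 Å in the transition structure. The third picture holds C4-C5 at 1.53 Å at the product end and C3-C4 at 1.49 Å at the product end of the path.

Now back to the opening question. For the energies, the measure is gas-phase free energy (298 K and 1 atm, Grimme's treatment of low modes), from the minimum on the reactant side. The source of energies and geometries is OrbMol v2 (a neural network potential). The joining of C5 to C4 faces a barrier of 3.0 kcal/mol. And where does the step come out? The whole step carries a reaction energy of -33.3 kcal/mol, between the path's two minima. The path was followed from a single starting conformer. The potential aims to copy ωB97M-V/def2-TZVPD.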